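Let us draw the two partners on the board and read off what sits where. The diene is `[CH2:1]=[CH:7]/[CH:4]=[CH:8]/Br`, with bromine on its end carbon C8 and a bare methylene at the other end, C1. Opposite it we write two dienophiles, `[CH2:5]=[C:2](Br)C(=O)OC` and `[CH2:5]=[C:2](F)C(=O)OC`. Each has a methylene end, C5, and a substituted end, C2, and C2 carries the ester group plus one halogen. That halogen is the one thing we vary: bromine in the bromo member, fluorine in the fluoro member. It stands directly on an atom that gains a bond. C1-C2 forms at that atom, C8-C5 forms at the other end of the dienophile, and the product `COC(=O)[C@@]1(Br)CC=C[C@@H](Br)C1` carries a six-membered ring.

What does a forecaster make of these drawings, seeing no numbers? The forecaster reasoned that fluorine would withdraw strongly through the sigma bonds and would also donate a lone pair into the alkene. The forecaster argued that this donation would partly counteract the ester group and push the acceptor level back up. Bromine should withdraw less through the sigma bonds and should donate more weakly into the pi system. Its low-lying antibonding orbital along the carbon-bromine bond should accept density from the forming bond at C2, and that should stabilise the transition state. The forecaster thought bromine's size and polarisability would also give it contact with the diene. The forecaster concluded that the bromo member would have the lower barrier and put a figure on the gap to the fluoro member.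

Energies are given in electronic energy at ωB97M-V/def2-TZVP//B3LYP-D3(BJ)/def2-SVP in the gas phase, unless something else is named, and a barrier is counted from the separated molecules. The blind forecast that the bromo member would have the lower barrier holds: the barrier in electronic energy above the separated molecules at ωB97M-V/def2-TZVP//B3LYP-D3(BJ)/def2-SVP in the gas phase for the fluoro member, 19.0 kcal/mol, is higher than that for the bromo member, 17.2 kcal/mol. On the size of the gap, the blind forecast of 1.5 kcal/mol for the gap by which the bromo member would lie below the other, both barriers taken in electronic energy above the separated molecules at ωB97M-V/def2-TZVP//B3LYP-D3(BJ)/def2-SVP in the gas phase, came out 0.3 kcal/mol too small, which counts as a hit. In the calculation, the barrier in electronic energy above the separated molecules at ωB97M-V/def2-TZVP//B3LYP-D3(BJ)/def2-SVP in the gas phase of the bromo member lies 1.8 kcal/mol below that of the fluoro member.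

Now we go to the two transition states and take them side by side. The charges are IAO charges and the bond orders are of Wiberg's kind, in the IAO basis, at B3LYP-D3(BJ)/def2-SVP. The transition state is early in both members. The halogen stands on C2, and C2 is the place to begin. The charge on C2 at the transition state of the fluoro member, 0.23 e, is more positive than that at the transition state of the bromo member, -0.13 e. Then the two new bonds, C1-C2 and C8-C5. For the bromo member, C8-C5 is further along than C1-C2 at the transition state of the bromo member. Turning to the diene ends and the bonds as a whole, the two members are about the same in the mean share of their change in bond order that the two forming bonds have made, the charge on C1, the charge on C8 and the synchronicity, all at the transition state. Where does the step end? The reaction energy in electronic energy between the separate, relaxed molecules of the two sides at ωB97M-V/def2-TZVP//B3LYP-D3(BJ)/def2-SVP in the gas phase for the fluoro member, -50.3 kcal/mol, and that for the bromo member, -50.7 kcal/mol, are about the same.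

One atom of the dienophile remains, C5, the methylene end joined to C8 in the product. The charge on C5 at the transition state of the fluoro member, -0.28 e, is more negative than that at the transition state of the bromo member, -0.24 e. Does the charge on C5 at the transition state go with the barrier in this pair?

In this pair the lower barrier in electronic energy above the separated molecules at ωB97M-V/def2-TZVP//B3LYP-D3(BJ)/def2-SVP in the gas phase goes with the less negative charge on C5 at the transition state.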